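`C[O:5][C:6]Cl.C[SiH:3](C)C`

What happens to C6-Si3, C6-H3 and Si3-H3 in `C[O:5][C:6]Cl.C[SiH:3](C)C>>C[O:5][C@H:6](Cl)[Si:3](C)(C)C`? The step drawn here, read from left to right, is an insertion of a singlet carbene into the Si-H bond of a hydrosilane. You start with two molecules on the left. The carbene is `C[O:5][C:6]Cl`, and its reacting atom is C6, which carries a chlorine atom and, through O5, a methoxy group. As drawn, C6 has those two neighbours and no hydrogen. The hydrosilane is `C[SiH:3](C)C`. And what sits at Si3? Three methyl groups and H3. Now go through the changes at these atoms. Two bonds form, C6-Si3 and C6-H3, and one breaks, Si3-H3, the bond that joins hydrogen to silicon in the reactant. On the right you have one molecule, `C[O:5][C@H:6](Cl)[Si:3](C)(C)C`. There C6 is a stereocentre: it carries four different groups, the former H3 and the trimethylsilyl group through Si3 among them, and the drawing gives it one configuration. The level is B3LYP-D3(BJ)/def2-SVP in the gas phase, for geometries and harmonic frequencies too; a reaction energy here is the product side's energy less the reactant side's, taken between the separate, relaxed molecules of the two sides; throughout this class two molecules become one; free energies are for ideal gases at 298.15 K, each species at 1 atm. For this step the calculation gives a reaction energy of -65.9 kcal/mol in electronic energy and of -50.2 kcal/mol in free energy: its correction is +15.7 kcal/mol. The entropy term alone comes to +11.7 kcal/mol: the product is one molecule where two moved and turned freely, and that motion is now vibration; the remaining +4.0 kcal/mol of the correction comes from zero-point energy and thermal enthalpy. Across all classes, over 22,021 computed steps in which two molecules become one (none larger than 28 non-hydrogen atoms), the corrections centre on a median of +18.1 kcal/mol, with four in five between +16.1 kcal/mol and +19.7 kcal/mol; a step of an unknown class can go by this: add 18.1 kcal/mol to its electronic reaction energy, give or take 2.0 kcal/mol. That count is mostly of cycloadditions, though, and a whole class of any kind can lie outside its margin, often at about 15 kcal/mol. +16.8 kcal/mol is the median correction of 39 counted steps of this one class; four in five of them lie from +15.1 kcal/mol to +18.3 kcal/mol; the step told here stands inside that range. To estimate the reaction energy in free energy of a further step of this class, add 16.8 kcal/mol to its electronic reaction energy and allow 1.7 kcal/mol (how far that range reaches from its median); such a margin covers the correction alone and says nothing of how accurate either reaction energy is. For this step the coarser estimate is -47.8 kcal/mol, the computed value -50.2 kcal/mol: 2.4 kcal/mol away, outside the coarser rule's margin of 2.0 kcal/mol. Worked with the class's median, -65.9 kcal/mol plus 16.8 kcal/mol comes to -49.1 kcal/mol, 1.1 kcal/mol from the computed -50.2 kcal/mol, inside the class's margin of 1.7 kcal/mol; on this step the class's rule is the closer of the two.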